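In `O=[S@:6](C1CCCC1)[O:7][CH2:4][C:8]#[CH:3]>>O=[S@@:6](C1CCCC1)([CH:3]=[C:8]=[CH2:4])=[O:7]`, C3-S6 forms. C4-O7 breaks in the same step. As drawn, from left to right, this step is a [2,3] rearrangement of a propargyl sulfinate to an allenyl sulfone. The reactant is the ester of cyclopentanesulfinic acid with propargyl alcohol. Its sulfur, S6, is drawn as a stereocentre and carries a cyclopentyl ring of five carbons, an unlabelled oxygen joined by a double bond, and O7 joined by a single bond. O7 links S6 to the methylene carbon C4, and C4 is bonded to the alkyne carbon C8. C3, the terminal alkyne carbon, bears one hydrogen. The product is cyclopentyl allenyl sulfone, in which S6 holds two doubly bonded oxygens, the cyclopentyl ring and C3. C3-C8 drops to a double bond, C8-C4 rises to a double bond, and O7-S6 rises to a double bond. In the allene, C8 stands at the centre, C3 bears the sulfonyl group and one hydrogen, and C4 is a methylene end. At the saddle point the reacting atoms S6, O7, C4, C8 and C3 form a ring of five atoms. As its zero a barrier has the reactant at its lowest located minimum; the level is B3LYP-D3(BJ)/def2-SVP throughout, and the kind of energy is electronic; the structures are the gas-phase ones throughout, and a solvent model is laid on them in single-point calculations. From the gas phase to a conductor-like polarizable continuum model of toluene this step's barrier goes from 33.7 kcal/mol to 31.8 kcal/mol; that makes a shift of -1.9 kcal/mol. With 79 steps of this class counted, a median shift of -1.0 kcal/mol is found, and a span of -1.6 kcal/mol to -0.7 kcal/mol for eight of ten; this step, itself counted, lies below that span. As for a further step of this class, to get the barrier in the conductor-like model of toluene, take 1.0 kcal/mol off the one in the gas phase; the margin on that is 0.6 kcal/mol, the span's greatest distance from the median; the margin tells how well the one medium's barrier can stand in for the other's, nothing on the continuum model's accuracy; more than half of the median shift is margin here (0.6 kcal/mol of 1.0 kcal/mol): the direction carries to a further step, the size much less so. For the step at hand, 33.7 kcal/mol less 1.0 kcal/mol gives 32.7 kcal/mol, and the calculation in the conductor-like model of toluene has 31.8 kcal/mol; the gap, 0.9 kcal/mol, lies outside the margin; without the 1.0 kcal/mol of the rule the gap is 1.9 kcal/mol. A basis as small as def2-SVP describes oxidised sulfur poorly. With the geometries unchanged, a better level, ωB97M-V/def2-TZVP, gives this step a gas-phase barrier of 27.3 kcal/mol.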